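Look at what sits on the reacting atoms in `C1CC1[C:2]([CH:6]=[CH2:8])=[CH2:5].CO/[CH:7]=[CH:3]/C#N>>CO[C@H:7]1[CH2:8][CH:6]=[C:2](C2CC2)[CH2:5][C@@H:3]1C#N`. In the four-carbon chain C5, C2, C6, C8, the inner carbon C2 carries a cyclopropyl ring. Its neighbour C6 carries only hydrogen, and the ends C5 and C8 are plain methylene groups. In the other molecule, C7 carries a methoxy group and C3 a cyano group, and these two carbons share a double bond. The new bonds C8-C7 and C5-C3 form and close a ring of six atoms. C7-C3, C2-C5 and C8-C6 each drop to a single bond, and C6-C2 rises to a double bond.

As drawn, from left to right, this step is a Diels-Alder reaction.

The forecaster reasoned that the cyano group would pull electron density from the double bond and bring the barrier down. It reasoned that the methoxy group would push density back and partly cancel that gain. The forecaster thought the cyclopropyl group would help slightly as a mild donor. Substitution at both ends of the alkene should cost some energy at the forming bonds. The forecaster reasoned that turning two pi bonds into two sigma bonds should release a great deal of energy. The forecaster judged that the trisubstituted ring alkene would help a little and that the two neighbouring substituents would cost a little.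

For the energies from here on, unless something else is named, barriers are counted from the separated molecules and given in electronic energy, in the gas phase, at ωB97M-V/def2-TZVP//B3LYP-D3(BJ)/def2-SVP. The calculation gives a 24.7 kcal/mol barrier in electronic energy above the separated molecules at ωB97M-V/def2-TZVP//B3LYP-D3(BJ)/def2-SVP in the gas phase. The blind forecast of 22.0 kcal/mol for the barrier in electronic energy above the separated molecules at ωB97M-V/def2-TZVP//B3LYP-D3(BJ)/def2-SVP in the gas phase was 2.7 kcal/mol too low.

The same structures can be scored by other methods. One set of structures, the saddle point and the minima on both sides as optimised at B3LYP-D3(BJ)/def2-SVP, gives a barrier in electronic energy above the separated molecules in the gas phase of 18.2 kcal/mol at B3LYP-D3(BJ)/def2-SVP, 21.8 kcal/mol at B3LYP-D3(BJ)/def2-TZVP, 16.6 kcal/mol at PBE0-D3(BJ)/def2-SVP, 22.8 kcal/mol at ωB97X-D/def2-SVP and 24.7 kcal/mol at ωB97M-V/def2-TZVP. Start from the method that made the geometries. Going from B3LYP-D3(BJ)/def2-SVP to B3LYP-D3(BJ)/def2-TZVP//B3LYP-D3(BJ)/def2-SVP, in electronic energy in the gas phase, raises the barrier, counted from the separated molecules, by 3.6 kcal/mol. Staying on the same basis set, going from B3LYP-D3(BJ)/def2-SVP to PBE0-D3(BJ)/def2-SVP//B3LYP-D3(BJ)/def2-SVP, in electronic energy in the gas phase, lowers the barrier, counted from the separated molecules, by 1.6 kcal/mol. On that basis set again, going from B3LYP-D3(BJ)/def2-SVP to ωB97X-D/def2-SVP//B3LYP-D3(BJ)/def2-SVP, in electronic energy in the gas phase, raises the barrier, counted from the separated molecules, by 4.6 kcal/mol.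

Solvent comes last. The barrier, counted from the separated molecules, rises by 1.3 kcal/mol on the way from the gas phase into a conductor-like polarizable continuum model of acetonitrile, at B3LYP-D3(BJ)/def2-SVP, in electronic energy. With the second model of that solvent, the barrier, counted from the separated molecules, moves by 0.7 kcal/mol on the way from the gas phase into the SMD (solvation model based on density) continuum model of acetonitrile, at B3LYP-D3(BJ)/def2-SVP, in electronic energy: the two values count as about the same. Changing the solvent, the barrier, counted from the separated molecules, moves by 0.8 kcal/mol on the way from the gas phase into a conductor-like polarizable continuum model of toluene, at B3LYP-D3(BJ)/def2-SVP, in electronic energy: the two values count as about the same. With the second model of this one, the barrier, counted from the separated molecules, moves by 0.6 kcal/mol on the way from the gas phase into the SMD (solvation model based on density) continuum model of toluene, at B3LYP-D3(BJ)/def2-SVP, in electronic energy: the two values count as about the same.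

The step ends with a reaction energy of -40.9 kcal/mol in electronic energy between the minima at the two ends of the path at ωB97M-V/def2-TZVP//B3LYP-D3(BJ)/def2-SVP in the gas phase. The geometry's own method gives a reaction energy of -37.2 kcal/mol in electronic energy between the minima at the two ends of the path at B3LYP-D3(BJ)/def2-SVP in the gas phase. The relaxed molecules give a reaction energy of -42.3 kcal/mol in electronic energy between the separate, relaxed molecules of the two sides at ωB97M-V/def2-TZVP//B3LYP-D3(BJ)/def2-SVP in the gas phase. The blind forecast of -40.0 kcal/mol for the reaction energy in electronic energy between the separate, relaxed molecules of the two sides at ωB97M-V/def2-TZVP//B3LYP-D3(BJ)/def2-SVP in the gas phase was 2.3 kcal/mol too high.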